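`C[B:3](C)[CH2:1][C:6](c1cccnc1)=[O:9]`

In the reactant, boron B3 carries two methyl groups and is bonded to the methylene carbon C1, and C1 is joined to the carbonyl carbon C6, which also holds O9 and a pyridine ring. The reaction as drawn is `C[B:3](C)[CH2:1][C:6](c1cccnc1)=[O:9]>>C[B:3](C)[O:9][C:6](c1cccnc1)=[CH2:1]`. As drawn, from left to right, this step is a 1,3-shift of boron from carbon to oxygen in an alpha-boryl ketone. B3-O9 forms and B3-C1 breaks. C1-C6 rises to a double bond. C6-O9 drops to a single bond.

The forecaster reasoned that a boron-oxygen bond should be far stronger than the boron-carbon bond it replaces. The forecaster expected the lost carbonyl double bond to be repaid by a carbon-carbon double bond conjugated with the pyridine ring. The step should therefore release energy. The forecaster thought that the empty orbital on boron should take up the carbonyl oxygen lone pair as the opening motion. The forecaster argued that the pyridyl ketone would ease the departure of C1 as a carbanion-like centre. The barrier should therefore be easy to cross.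

For the energies that now follow, the level is ωB97M-V/def2-TZVP//B3LYP-D3(BJ)/def2-SVP in the gas phase and the energies are given in electronic energy, unless something else is named; a barrier is counted from the reactant at its lowest located minimum. For this step the calculation finds a barrier in electronic energy above the reactant at its lowest located minimum at ωB97M-V/def2-TZVP//B3LYP-D3(BJ)/def2-SVP in the gas phase that comes to 8.9 kcal/mol. The blind forecast of 13.0 kcal/mol for the barrier in electronic energy above the reactant at its lowest located minimum at ωB97M-V/def2-TZVP//B3LYP-D3(BJ)/def2-SVP in the gas phase lies 4.1 kcal/mol over the calculated value.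

With zero-point energy included, the step shows a barrier in electronic energy with zero-point energy above the reactant at its lowest located minimum at ωB97M-V/def2-TZVP//B3LYP-D3(BJ)/def2-SVP in the gas phase that comes to 8.8 kcal/mol. Passing to enthalpy leads to a barrier in enthalpy above the reactant at its lowest located minimum at ωB97M-V/def2-TZVP//B3LYP-D3(BJ)/def2-SVP in the gas phase that comes to 8.1 kcal/mol. The free energy of activation is the free-energy difference between the saddle point and the reactant, the quantity that governs how fast the step runs. For this saddle point the harmonic treatment yields a barrier in free energy (harmonic, 1 atm) above the reactant at its lowest located minimum at ωB97M-V/def2-TZVP//B3LYP-D3(BJ)/def2-SVP in the gas phase that comes to 10.9 kcal/mol. With the low modes treated apart comes a barrier in free energy (low modes after Grimme, 1 atm) above the reactant at its lowest located minimum at ωB97M-V/def2-TZVP//B3LYP-D3(BJ)/def2-SVP in the gas phase that comes to 10.0 kcal/mol. With the other standard state come a barrier in free energy (harmonic, 1 M) above the reactant at its lowest located minimum at ωB97M-V/def2-TZVP//B3LYP-D3(BJ)/def2-SVP in the gas phase that comes to 10.9 kcal/mol and a barrier in free energy (low modes after Grimme, 1 M) above the reactant at its lowest located minimum at ωB97M-V/def2-TZVP//B3LYP-D3(BJ)/def2-SVP in the gas phase that comes to 10.0 kcal/mol.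

The choice of functional and basis set is the next thing varied: keeping the structures of the saddle point and of the minima on both sides as B3LYP-D3(BJ)/def2-SVP gave them, the barrier in electronic energy above the reactant at its lowest located minimum in the gas phase is 9.8 kcal/mol at B3LYP-D3(BJ)/def2-SVP, 9.1 kcal/mol at B3LYP/6-31G(d), 10.0 kcal/mol at B3LYP-D3(BJ)/6-31G(d), 11.5 kcal/mol at B3LYP-D3(BJ)/def2-TZVP and 8.9 kcal/mol at ωB97M-V/def2-TZVP. Each of these can be set against the level that supplied the geometries. First, set against B3LYP-D3(BJ)/def2-SVP, B3LYP/6-31G(d)//B3LYP-D3(BJ)/def2-SVP moves the barrier, counted from the reactant at its lowest located minimum, by 0.7 kcal/mol, which counts as about the same, both in electronic energy in the gas phase. Second, set against B3LYP-D3(BJ)/def2-SVP, B3LYP-D3(BJ)/6-31G(d)//B3LYP-D3(BJ)/def2-SVP moves the barrier, counted from the reactant at its lowest located minimum, by 0.2 kcal/mol, which counts as about the same, both in electronic energy in the gas phase. Third, set against B3LYP-D3(BJ)/def2-SVP, B3LYP-D3(BJ)/def2-TZVP//B3LYP-D3(BJ)/def2-SVP raises the barrier, counted from the reactant at its lowest located minimum, by 1.7 kcal/mol, both in electronic energy in the gas phase.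

The last variation concerns the medium. Here, going from the gas phase to a conductor-like polarizable continuum model of acetonitrile at B3LYP-D3(BJ)/def2-SVP, in electronic energy, raises the barrier, counted from the reactant at its lowest located minimum, by 1.3 kcal/mol. Alongside this, going from the gas phase to the SMD (solvation model based on density) continuum model of acetonitrile at B3LYP-D3(BJ)/def2-SVP, in electronic energy, raises the barrier, counted from the reactant at its lowest located minimum, by 1.2 kcal/mol. For the other solvent, going from the gas phase to a conductor-like polarizable continuum model of toluene at B3LYP-D3(BJ)/def2-SVP, in electronic energy, moves the barrier, counted from the reactant at its lowest located minimum, by 0.7 kcal/mol, which counts as about the same. Finally, going from the gas phase to the SMD (solvation model based on density) continuum model of toluene at B3LYP-D3(BJ)/def2-SVP, in electronic energy, moves the barrier, counted from the reactant at its lowest located minimum, by 0.7 kcal/mol, which counts as about the same.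

The step ends in the boron enolate form as drawn. The path has a reaction energy in electronic energy between the minima at the two ends of the path at B3LYP-D3(BJ)/def2-SVP in the gas phase that comes to -18.3 kcal/mol. It also has a reaction energy in electronic energy between the minima at the two ends of the path at ωB97M-V/def2-TZVP//B3LYP-D3(BJ)/def2-SVP in the gas phase that comes to -17.3 kcal/mol. The step shows a reaction energy in electronic energy between the separate, relaxed molecules of the two sides at ωB97M-V/def2-TZVP//B3LYP-D3(BJ)/def2-SVP in the gas phase that comes to -15.5 kcal/mol. The blind forecast of -21.0 kcal/mol for the reaction energy in electronic energy between the separate, relaxed molecules of the two sides at ωB97M-V/def2-TZVP//B3LYP-D3(BJ)/def2-SVP in the gas phase lies 5.5 kcal/mol under the calculated value.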